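How far apart do two kinds of calculation put the barrier of the step `O=[CH:8][CH2:3]C/[CH:4]=[N:6]\O>>O=[CH:8][N:6](O)[CH:4]1C[CH2:3]1`, and what is to be allowed for on a next step of its class? The aldehyde carbon C8 sits on the methylene carbon C3, and the oxime carbon C4 bears one hydrogen and a double bond to N6, which carries a hydroxyl group; one unlabelled methylene carbon links C3 to C4. This step is classed by the bonds that change in it: a carbon-carbon bond forms, a carbon-nitrogen bond forms, a carbon-carbon bond breaks and a carbon-nitrogen double bond becomes a single bond; the other members are steps that start from one molecule, taken from a public data set and computed anew, that share this pattern. Membership goes by the changing bonds and by which of them share an atom, not by what else the molecule bears; the largest member has 10 non-hydrogen atoms. The reactant `O=[CH:8][CH2:3]C/[CH:4]=[N:6]\O` is an open chain with these two groups at its ends, and C3 and C4 stand one carbon apart in it. The new C3-C4 bond joins these two atoms across that methylene carbon. The C3-C8 bond breaks, so the formyl carbon C8 parts from the chain. The C8-N6 bond forms, placing C8 on the nitrogen. The C4-N6 double bond drops to a single bond. At the saddle point the reacting atoms form a ring of four atoms. The product `O=[CH:8][N:6](O)[CH:4]1C[CH2:3]1` holds a new three-membered carbon ring, and N6 now bears the formyl group, its hydroxyl group and the ring carbon C4. Both barriers are electronic energies in the gas phase, counted from the minimum at the reactant end of the path, on geometries from B3LYP-D3(BJ)/def2-SVP. From M06-2X/def2-TZVP to ωB97M-V/def2-TZVP this step's barrier goes from 75.1 kcal/mol to 76.9 kcal/mol: by +1.8 kcal/mol. Of its class 101 steps are computed alike: for them that move has a median of +0.7 kcal/mol, and eight of ten lie between -1.2 kcal/mol and +2.2 kcal/mol: this step lies inside that span. The class moves by +0.7 kcal/mol in the median, by less than its allowance; on a single step the median may help or not; the barrier at ωB97M-V/def2-TZVP of a next step computed alike is estimated by its barrier at M06-2X/def2-TZVP with the class's median added, give or take 1.9 kcal/mol: it held in eight of ten or more of these steps. If nothing is added, this step's barrier at M06-2X/def2-TZVP is 1.8 kcal/mol off the one at ωB97M-V/def2-TZVP; the class's median added gives a sum of 75.8 kcal/mol, 1.1 kcal/mol away: within the allowance. This step is itself among the 101 steps counted.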